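The forecaster reasoned that a diene which rearranges into itself should pass through a saddle point of matching partial bonds. It reasoned that the transition state would therefore be central. The forecaster thought that the two cyclopropyl groups would steady radical character on the carbons that carry them. It reasoned that the two partial bonds should contract for that reason, and that the climb would be eased as well. The forecaster argued that the boat shape would cost something again, and that the barrier should be the balance of these two effects.

What can be read off the structures alone? The molecule is `C1CC1[C:5](=[CH2:7])[CH2:3][CH2:8][C:9](C1CC1)=[CH2:2]`, and the rearranged molecule is `C1CC1[C:5]([CH2:7][CH2:2][C:9](C1CC1)=[CH2:8])=[CH2:3]`. Each cyclopropyl ring has three carbons; one ring sits on C5, the other on C9. C3-C8 breaks and C7-C2 forms. C5-C3 and C8-C9 each rise to a double bond, while C7-C5 and C9-C2 each drop to a single bond. The reacting atoms form a ring of six atoms at the saddle point, and its shape is a boat.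

How wide is the gap that has to close? The optimised saddle point has a C7-C2 distance of 2.18 Å at the transition state. On that contact, the forecast of 1.90 Å for C7-C2 is 0.28 Å shorter than the calculated value. And how far has the old link been stretched? It starts from a C3-C8 distance of 1.55 Å at the reactant end of the path. The same saddle point shows a C3-C8 distance of 2.18 Å at the transition state. The forecast of 1.90 Å for C3-C8 is 0.28 Å shorter than the calculated value.

Lengths alone say nothing about how much bonding is left, and for that a convention is needed: the bond orders are of Wiberg's kind, in the IAO basis and the charges are IAO charges, at B3LYP-D3(BJ)/def2-SVP. The calculation finds a C7-C2 bond order of 0.43 at the transition state and a C3-C8 bond order of 0.43. Counted as progress, C7-C2 has made 44% of its change in bond order, and C3-C8 has made 56% of its change in bond order. What of the four bonds along the edges of the ring? Two of them show a C5-C3 bond order of 1.42 and a C7-C5 bond order of 1.42. On average the two forming and breaking bonds stand at 50% of their change in bond order. Where along the path does that place the saddle point? The blind forecast that the transition state would be central holds: the transition state is central.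

Is this structure a true saddle point? It carries a single imaginary frequency of 514i cm-1. What moves in that mode? Here C7-C2 makes up 50% of the stretching of the two forming and breaking bonds in the imaginary mode.

How high is the climb, and in which terms is it counted? For the energies, the level is ωB97X-D/def2-TZVP//B3LYP-D3(BJ)/def2-SVP in the gas phase and the energies are given in free energy (low modes after Grimme, 1 atm), unless something else is named; a barrier is counted from the reactant at its lowest located minimum. Does the answer depend on the functional? The geometry's own method yields a barrier in free energy (low modes after Grimme, 1 atm) above the reactant at its lowest located minimum at B3LYP-D3(BJ)/def2-SVP in the gas phase that comes to 38.2 kcal/mol. A further functional returns a barrier in free energy (low modes after Grimme, 1 atm) above the reactant at its lowest located minimum at M06-2X/6-311+G(d,p)//B3LYP-D3(BJ)/def2-SVP in the gas phase that comes to 42.1 kcal/mol. Does a surrounding medium matter? In the computed comparison, going from the gas phase to the SMD (solvation model based on density) continuum model of acetonitrile at B3LYP-D3(BJ)/def2-SVP, in electronic energy, moves the barrier, counted from the reactant at its lowest located minimum, by 0.0 kcal/mol, which counts as about the same. The reference treatment arrives at a barrier in free energy (low modes after Grimme, 1 atm) above the reactant at its lowest located minimum at ωB97X-D/def2-TZVP//B3LYP-D3(BJ)/def2-SVP in the gas phase that comes to 45.1 kcal/mol. Set against that number, the blind forecast of 38.0 kcal/mol for the barrier in free energy (low modes after Grimme, 1 atm) above the reactant at its lowest located minimum at ωB97X-D/def2-TZVP//B3LYP-D3(BJ)/def2-SVP in the gas phase lies 7.1 kcal/mol under the calculated value.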